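I start with what is drawn. One partner is `FC(F)(F)[C:4]#[N+:6][O-:5]`. C4 carries the trifluoromethyl group, N6 stands between C4 and O5, and O5 is the terminal atom. The other partner is `C[C:2]1=[CH:9]CCCC1=O`. It is a six-membered ring with a ketone. C2 carries a methyl group and is bonded to the carbonyl carbon. C9 carries one hydrogen and shares the double bond with C2. The three methylene groups of the ring stay as they are.

I take the two ends of the chain, C4 and O5, and set them on the two carbons of the double bond. Two bonds form, C2-C9 drops to a single bond, and C4-N6 drops from a triple to a double bond. I can do that in two ways. I write path 2 down: `FC(F)(F)[C:4]#[N+:6][O-:5].C[C:2]1=[CH:9]CCCC1=O>>C[C@@:2]12C(=O)CCC[C@@H:9]1[C:4](C(F)(F)F)=[N:6][O:5]2`. Here C4-C9 forms and O5-C2 forms. Now path 1: `FC(F)(F)[C:4]#[N+:6][O-:5].C[C:2]1=[CH:9]CCCC1=O>>C[C@:2]12C(=O)CCC[C@H:9]1[O:5][N:6]=[C:4]2C(F)(F)F`. Here C4-C2 forms and O5-C9 forms. I check the products. Each has a new five-membered ring holding O5, N6, C4, C2 and C9, fused to the six-membered ring along C2-C9. In path 2, O5 sits on the carbon with the methyl group. In path 1, C4 sits on that carbon, and O5 sits on C9.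

The forecaster mistook C4 for the nucleophilic end of the chain, which in a nitrile oxide is the oxygen, and reasoned that C9 would be the electrophilic end of the double bond. On that basis, the forecaster reasoned that the stronger new bond should join C4 and C9. The forecaster argued that C4 meeting C2 would force two heavily substituted centres together. The forecaster expected that the slender O5 would reach C2 with far less trouble. From the same mistaken premise about the nucleophilic end, the forecaster judged that path 1 would have the electronic match inverted. The forecaster expected that path 2 would have the lower barrier.

Energies are given in electronic energy at ωB97M-V/def2-TZVP//B3LYP-D3(BJ)/def2-SVP in the gas phase, unless something else is named, and a barrier is counted from the separated molecules. The blind forecast that path 2 would have the lower barrier does not hold: the barrier in electronic energy above the separated molecules at ωB97M-V/def2-TZVP//B3LYP-D3(BJ)/def2-SVP in the gas phase on path 1, 11.3 kcal/mol, and that on path 2, 10.7 kcal/mol, are about the same.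

Next I look at the two saddle points. The charges are IAO charges and the bond orders are of Wiberg's kind, in the IAO basis, at B3LYP-D3(BJ)/def2-SVP. Each transition state has the reacting atoms in a ring of five atoms. The transition state is early in both paths. I take path 2 and read its two new bonds. The optimised structure has lengths of 2.17 Å for C4-C9 and 2.56 Å for O5-C2 at the transition state of path 2. I do the same for path 1. Its saddle point shows lengths of 2.25 Å for C4-C2 and 2.33 Å for O5-C9 at the transition state of path 1. I keep those four distances in mind.

I commit to the verdict on the heights now. The barrier in electronic energy above the separated molecules at ωB97M-V/def2-TZVP//B3LYP-D3(BJ)/def2-SVP in the gas phase of path 2 and that of path 1 lie 0.6 kcal/mol apart, which counts as about the same. Path 2 and path 1 lie too close to name a winner.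

Next question: what differs at the saddle points? I start at the two ends of the chain. The two paths are about the same in the charge on C4 and the charge on O5, all at the transition state. That sends me to the two carbons of the double bond. Path 2 has C9 with a charge of -0.12 e at the transition state of path 2 and C2 with a charge of 0.00 e. Path 1 has C9 with a charge of -0.07 e at the transition state of path 1 and C2 with a charge of -0.05 e. I write those four charges side by side and add nothing to them.

Now the products. What do the two sides come to? Path 2 comes to a reaction energy of -52.2 kcal/mol in electronic energy between the separate, relaxed molecules of the two sides at ωB97M-V/def2-TZVP//B3LYP-D3(BJ)/def2-SVP in the gas phase on path 2. Path 1 comes to a reaction energy of -51.2 kcal/mol in electronic energy between the separate, relaxed molecules of the two sides at ωB97M-V/def2-TZVP//B3LYP-D3(BJ)/def2-SVP in the gas phase on path 1.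

One check remains. I repeat the comparison with the method that gave the geometries. The barrier in electronic energy above the separated molecules at B3LYP-D3(BJ)/def2-SVP in the gas phase on path 1, 6.1 kcal/mol, is higher than that on path 2, 4.8 kcal/mol.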